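Which groups sit at the reacting atoms of `C[NH:6][C:4]#N.C/[CH:3]=[CH:8]\N>>C[CH:3]([C:4]#N)[CH:8](N)[NH:6]C`? In the methylcyanamide, N6 bears a methyl group and a hydrogen and is bonded to C4, the carbon of the cyano group. In the aminopropene, a double bond joins C3 to C8; C3 bears a methyl group and C8 an amino group.

A carbon-carbon bond forms, a carbon-nitrogen bond forms, a carbon-nitrogen bond breaks and a carbon-carbon double bond becomes a single bond: this step and the other members of its class, steps that start from two molecules, taken from a public data set and computed anew, share this pattern of bonds. Of a structure only the changing bonds, and which of them have an atom in common, decide on membership; 10 non-hydrogen atoms is the largest member's size.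

Which bonds change, and between which atoms? The N6-C4 bond breaks. The C4-C3 bond forms, N6-C8 is a new bond, and C8-C3 drops to a single bond. C4 exchanges N6 for C3 as a bonding partner, and N6 exchanges C4 for C8. Each of the four atoms C3, C4, N6 and C8 stands in two of the changing bonds.

What shape do these atoms take at the saddle point? There the reacting atoms form a ring of four atoms.

What is new in the product? In `C[NH:6][CH:8](N)[CH:3](C)[C:4]#N`, the cyano group stands on C3, next to its methyl group, and the methylamino group stands on C8, next to its amino group. Each of these two carbons bears one hydrogen, and both starting molecules are now one molecule.

On geometries from B3LYP-D3(BJ)/def2-SVP throughout: electronic energies in the gas phase, with barriers from the separated molecules.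

43.5 kcal/mol at B3LYP/def2-SVP, 36.6 kcal/mol at B3LYP-D3(BJ)/def2-SVP: this step's barrier moves by -6.9 kcal/mol between the two. Eight of ten of the 217 steps of its class computed alike show a move between -9.3 kcal/mol and -5.9 kcal/mol, with a median of -7.1 kcal/mol: this step lies inside that span. What carries over to a next step computed alike is the barrier at B3LYP/def2-SVP plus the class's median, with an allowance of 2.2 kcal/mol, as an estimate of the barrier at B3LYP-D3(BJ)/def2-SVP: it held in eight of ten or more of these steps. Taken as it is, this step's barrier at B3LYP/def2-SVP misses the one at B3LYP-D3(BJ)/def2-SVP by 6.9 kcal/mol; once the median is added the distance is 0.2 kcal/mol (the sum: 36.4 kcal/mol): within the allowance. This step belongs to the 217 steps counted.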